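We have an allyl vinyl ether on the board, with a methoxy group on the central carbon of its allyl part, and it rearranges to an open-chain aldehyde that keeps a methoxy-bearing alkene.

`CO[C:2]([CH2:9][O:7][CH:5]=[CH2:3])=[CH2:8]>>CO[C:2](=[CH2:9])[CH2:8][CH2:3][CH:5]=[O:7]`

Reading one side against the other, C3-C8 forms between the two methylene termini and O7-C9 breaks at the ether oxygen. The reacting atoms make a ring of six at the transition state, and its shape is a boat.

In the order reactant end of the path, transition state, product end, the bonds that change have these Wiberg orders (IAO basis, at B3LYP-D3(BJ)/def2-SVP): C3-C8 0.00, 0.28, 0.99; O7-C9 0.94, 0.43, 0.00; C5-O7 1.07, 1.37, 1.92; C9-C2 0.99, 1.32, 1.82; C3-C5 1.87, 1.55, 0.99; C2-C8 1.83, 1.48, 1.01.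

O7-C9 is the link from the ether oxygen to the allylic methylene group, and C3-C8 joins the vinyl terminus to the terminus of the methoxy-bearing alkene. For these two bonds the calculation finds that among the bonds that form or break the one furthest along at the transition state is O7-C9, which breaks, at 54% of its change in bond order; the one least far along is C3-C8, which forms, at 28%.

The IAO charges on the labelled atoms, at B3LYP-D3(BJ)/def2-SVP, in e, again at the reactant end of the path, the transition state and the product end: C3 -0.39, -0.33, -0.28; C5 0.07, 0.12, 0.28; O7 -0.33, -0.42, -0.38; C9 -0.07, -0.17, -0.41; C2 0.19, 0.17, 0.21; C8 -0.36, -0.26, -0.24.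

C8 is the terminal methylene carbon of the alkene whose other carbon, C2, carries the methoxy group. In the computed charges, on the way to the transition state C8 has become more positive by 0.10 e: the largest such shift among the labelled atoms.

The Wiberg orders of an atom's own changing bonds, summed at the reactant end of the path, then at the transition state, then at the product end: C8 (C3-C8 and C2-C8): 1.83, 1.76, 2.00, with a value at the transition state that is neither its lowest nor its highest by as much as 0.10.

For the passage of this ether through the boat-shaped six-membered ring we get a barrier in electronic energy above the reactant at its lowest located minimum at M06-2X/def2-TZVP//B3LYP-D3(BJ)/def2-SVP in the gas phase that comes to 41.5 kcal/mol.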